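We begin with the ring of atoms in which the bonds change, and for that we put the whole reaction on the board: `CC(C)/[CH:6]=[S+:2]/[O-:4].Fc1cccc([CH:7]=[CH2:8])c1>>CC(C)[C@@H:6]1[S:2][O:4][CH2:8][C@H:7]1c1cccc(F)c1`. On the left, C6 carries the isopropyl group and a double bond to S2. S2 bears a formal positive charge, and O4, bonded to S2, bears the formal negative charge. In the partner, C7 carries the fluorophenyl group and C8 is the methylene end. Reading round the labels, we pass C6, S2, O4, C8 and C7, and at the saddle point these reacting atoms form a ring of five atoms, with an exo shape.

Two bonds form, C6-C7 and O4-C8. C6-S2 drops to a single bond, and so does C7-C8. The product as drawn is a ring of five atoms, with S2 bonded to O4.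

The step drawn here, read from left to right, is a 1,3-dipolar cycloaddition of a sulfine (a thiocarbonyl oxide) to an alkene.

We take the saddle point and the minima on both sides as optimised at B3LYP-D3(BJ)/def2-SVP, and every other level on our board is a single point on those structures. So we have two open questions. How high is the barrier on these structures? And how far do the barrier and the reaction energy differ from one level to another?

Energies are given in electronic energy at B3LYP-D3(BJ)/def2-SVP in the gas phase, unless something else is named, and a barrier is counted from the separated molecules. The calculation gives a barrier of 7.4 kcal/mol in electronic energy above the separated molecules at B3LYP-D3(BJ)/def2-SVP in the gas phase. For the two sides of the reaction we write down a -42.3 kcal/mol reaction energy in electronic energy between the separate, relaxed molecules of the two sides at B3LYP-D3(BJ)/def2-SVP in the gas phase.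

Now we change only the basis set, one at a time. We write up a barrier of 7.7 kcal/mol in electronic energy above the separated molecules at B3LYP-D3(BJ)/6-31G(d)//B3LYP-D3(BJ)/def2-SVP in the gas phase. Beside it goes a -40.9 kcal/mol reaction energy in electronic energy between the separate, relaxed molecules of the two sides at B3LYP-D3(BJ)/6-31G(d)//B3LYP-D3(BJ)/def2-SVP in the gas phase. Going from B3LYP-D3(BJ)/def2-SVP to B3LYP-D3(BJ)/6-31G(d)//B3LYP-D3(BJ)/def2-SVP, in electronic energy in the gas phase, moves the barrier, counted from the separated molecules, by 0.3 kcal/mol, which counts as about the same.

The second basis set on our list gives a barrier of 16.4 kcal/mol in electronic energy above the separated molecules at B3LYP-D3(BJ)/def2-TZVP//B3LYP-D3(BJ)/def2-SVP in the gas phase. Under it we note a -23.7 kcal/mol reaction energy in electronic energy between the separate, relaxed molecules of the two sides at B3LYP-D3(BJ)/def2-TZVP//B3LYP-D3(BJ)/def2-SVP in the gas phase. Going from B3LYP-D3(BJ)/def2-SVP to B3LYP-D3(BJ)/def2-TZVP//B3LYP-D3(BJ)/def2-SVP, in electronic energy in the gas phase, raises the barrier, counted from the separated molecules, by 9.0 kcal/mol.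

Then we turn to functionals, and the original basis set stays on the board. Here we find a barrier of 18.1 kcal/mol in electronic energy above the separated molecules at B3LYP/def2-SVP//B3LYP-D3(BJ)/def2-SVP in the gas phase. Next to that stands a -31.9 kcal/mol reaction energy in electronic energy between the separate, relaxed molecules of the two sides at B3LYP/def2-SVP//B3LYP-D3(BJ)/def2-SVP in the gas phase. Going from B3LYP-D3(BJ)/def2-SVP to B3LYP/def2-SVP//B3LYP-D3(BJ)/def2-SVP, in electronic energy in the gas phase, raises the barrier, counted from the separated molecules, by 10.8 kcal/mol.

The last two levels on our list differ from the geometry's own level in functional and in basis set alike. For the first of them we have a barrier of 12.3 kcal/mol in electronic energy above the separated molecules at M06-2X/6-311+G(d,p)//B3LYP-D3(BJ)/def2-SVP in the gas phase. It comes with a -45.2 kcal/mol reaction energy in electronic energy between the separate, relaxed molecules of the two sides at M06-2X/6-311+G(d,p)//B3LYP-D3(BJ)/def2-SVP in the gas phase. Going from B3LYP-D3(BJ)/def2-SVP to M06-2X/6-311+G(d,p)//B3LYP-D3(BJ)/def2-SVP, in electronic energy in the gas phase, raises the barrier, counted from the separated molecules, by 4.9 kcal/mol.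

The second of them yields a barrier of 14.9 kcal/mol in electronic energy above the separated molecules at ωB97X-D/6-311+G(d,p)//B3LYP-D3(BJ)/def2-SVP in the gas phase. Alongside it we write a -41.1 kcal/mol reaction energy in electronic energy between the separate, relaxed molecules of the two sides at ωB97X-D/6-311+G(d,p)//B3LYP-D3(BJ)/def2-SVP in the gas phase. Going from B3LYP-D3(BJ)/def2-SVP to ωB97X-D/6-311+G(d,p)//B3LYP-D3(BJ)/def2-SVP, in electronic energy in the gas phase, raises the barrier, counted from the separated molecules, by 7.5 kcal/mol. Outside that comparison, ωB97M-V/def2-TZVP, which benchmarks usually find more accurate, gives this step a barrier of 18.7 kcal/mol and a reaction energy of -33.6 kcal/mol on the same geometries.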